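Which bonds have to be made and broken in `Fc1c(F)c(F)c([C@@H:2]2[CH2:9][C:4](c3ccccc3)=[N:6]2)c(F)c1F>>Fc1c(F)c(F)c(/[CH:2]=[N:6]\[C:4](c2ccccc2)=[CH2:9])c(F)c1F`? C9-C2 breaks, and it is the one bond that is lost. No pair of atoms gains a new bond between them. C9-C4 rises to a double bond, N6-C2 rises to a double bond, and C4-N6 drops to a single bond.

What does the starting structure hold? It has a four-membered ring of C2, C9, C4 and N6. C2 carries one hydrogen and the pentafluorophenyl group, and it is the stereocentre of the reactant. C9 is a methylene carbon between C2 and C4. C4 carries the phenyl group and is double-bonded to N6, and N6 is singly bonded to C2.

What stands at the other end? The ring is gone, and an open chain runs from C2 through N6 and C4 to C9. It is an azadiene, with its two double bonds on either side of the C4-N6 single bond. C2 keeps its hydrogen and its pentafluorophenyl group, and C4 keeps its phenyl group. C9 has become a terminal methylene end. As drawn, the pentafluorophenyl group and C4 stand on the same side of the N6-C2 double bond. No atom enters or leaves, so reactant and product are isomers.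

How do the electrons run? In arrow terms, the pair of C9-C2 goes to C9-C4, and the pi pair of C4-N6 goes to N6-C2. That makes four electrons in a closed loop over the four ring atoms, the bookkeeping of an electrocyclic ring opening. The phenyl and pentafluorophenyl rings take no part in these bond changes as drawn.

Each number in a solvent rests on single points at the gas-phase geometries, in electronic energy at B3LYP-D3(BJ)/def2-SVP, and is set against the gas phase; the barrier is counted from the minimum at the reactant end of the path; up to 0.5 kcal/mol counts as about the same. For this ring opening the calculation finds a barrier of 35.8 kcal/mol in the gas phase.

In acetonitrile the conductor-like model raises the barrier by 0.4 kcal/mol and SMD raises it by 1.2 kcal/mol: the first counts as about the same as in the gas phase. In toluene the conductor-like model raises the barrier by 0.2 kcal/mol and SMD raises it by 1.0 kcal/mol: the first counts as about the same as in the gas phase. Acetonitrile and toluene leave the barrier about where the other does, 0.2 kcal/mol apart, both in the conductor-like model.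

By charge is meant the IAO charge. The labelled atoms are C2, the ring carbon bearing the pentafluorophenyl group, C9, the methylene carbon, C4, the ring carbon bearing the phenyl group, and N6, the ring nitrogen; at them C9-C2 breaks, C9-C4 rises to a double bond, N6-C2 rises to a double bond, and C4-N6 drops to a single bond. The labelled atoms bear about as much charge, whatever its sign, at the transition state as at the reactant end of the path. Take 100 steps computed alike whose labelled atoms bear about as much charge, signs aside, at the transition state: acetonitrile in the conductor-like model lowers the barrier in 47 of them, leaves it about the same in 35 and raises it in 18; this step is among the 35 with about the same barrier; in SMD acetonitrile raises this step's barrier.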